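`Fc1cccc([C@@H:8]2[CH2:2][C@@H:4]3[CH:7]=[CH:6][C@H:5]2[CH:11]=[CH:1]3)c1>>Fc1cccc([CH:8]=[CH2:2])c1.[cH:4]1[cH:7][cH:6][cH:5][cH:11][cH:1]1`

`O=C(C(F)(F)F)[C@@H:8]1[CH2:2][C@@H:4]2[CH:7]=[CH:6][C@H:5]1[CH:11]=[CH:1]2>>O=C(C(F)(F)F)[CH:8]=[CH2:2].[cH:4]1[cH:7][cH:6][cH:5][cH:11][cH:1]1`

One class holds both reactions shown: taken from left to right as drawn, either one is a retro-Diels-Alder loss of an alkene from a bicyclooctadiene to an arene.

One group is changed between the two: the one on C8, a 3-fluorophenyl ring in the 3-fluorophenyl member and a trifluoroacetyl group in the trifluoroacetyl member. On the left-hand side of each reaction stands one molecule, a bicyclooctadiene. Its bridgehead carbons C4 and C5 are linked by three two-carbon bridges: C7-C6 and C11-C1, each a double bond, and the saturated C2-C8. On the right-hand side stand two molecules: benzene, built from C4, C7, C6, C5, C11 and C1, and an alkene built from C8 and C2, with C2 as its methylene end.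

For both reactions the same bonds change. C4-C2 and C5-C8 are gone on the right-hand side. No bond there joins a pair of atoms that was unjoined on the left. C8-C2 rises to a double bond. C4-C7, C4-C1, C6-C5 and C5-C11 gain double-bond character. C7-C6 and C11-C1, double bonds on the left, are bonds of the benzene ring on the right.

On both sides the changed group is bonded directly to C8, one of the atoms whose bonds change. In the 3-fluorophenyl member the atom attached to C8 is a ring carbon, and the fluorine sits on the ring carbon two bonds round from it. In the trifluoroacetyl member the atom attached to C8 is the carbonyl carbon, and the three fluorines sit on the carbon beyond it.

Neither kind of energy has structures of its own: structures and harmonic frequencies are those of B3LYP-D3(BJ)/def2-SVP; a difference of 1.0 kcal/mol or less is too close to call; above that, the lower reaction energy is the more negative or less positive one; right-hand side less left-hand side, taken between the separate, relaxed molecules of the two sides: that is either member's reaction energy; the four reaction energies are computed at B3LYP-D3(BJ)/def2-SVP for the gas phase; in the free energies the temperature is 298.15 K and each molecule is an ideal gas at 1 atm; one molecule ends as two in both reactions: translation and rotation are gained at the cost of vibration, a gain of entropy that the free energy counts and the electronic energy does not.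

In electronic energy, -8.6 kcal/mol is computed as the reaction energy of the 3-fluorophenyl member, -5.1 kcal/mol as that of the trifluoroacetyl member; the difference comes to 3.5 kcal/mol, and the lower value belongs to the 3-fluorophenyl member.

In free energy the reaction energy of the 3-fluorophenyl member is -24.6 kcal/mol and that of the trifluoroacetyl member -21.3 kcal/mol; the difference comes to 3.3 kcal/mol, and the lower value belongs to the 3-fluorophenyl member.

Run the trifluoroacetyl member's reaction forwards and the 3-fluorophenyl member's backwards, on paper: the energy of that exchange is the trifluoroacetyl member's reaction energy less the 3-fluorophenyl member's.

As the kind of energy changes, the 3-fluorophenyl member's reaction energy shifts by -16.0 kcal/mol, the trifluoroacetyl member's by -16.2 kcal/mol; the difference reads +3.5 kcal/mol in electronic energy and +3.3 kcal/mol in free energy and so changes by 0.2 kcal/mol.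

For this class the count runs over 62 pairs, which draw on 62 reactions: a pair's difference changes by a median of 0.2 kcal/mol, against 16.3 kcal/mol for a reaction energy alone, both as sizes; in eight pairs out of ten the change is 0.6 kcal/mol or less; ranking is possible in electronic energy for 26 pairs: in free energy the ranking comes out the same in 24, opposite in none, too close to call in 2; that count includes this pair.

If the pair is a new one of this class, the difference in electronic energy serves as the estimate in free energy, to within 0.6 kcal/mol eight times out of ten; in 24 of the 26 ranked pairs the lower member stays the same; one reaction energy alone shifts by 16.3 kcal/mol in the median, at least double the 0.2 kcal/mol of a difference; what is measured is the change of the kind of energy, not the error of the harmonic treatment.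

Carried over unchanged, this pair's difference would be off by 0.2 kcal/mol, within the 0.6 kcal/mol allowed; the 3-fluorophenyl member stays the lower member, in electronic energy and in free energy.

How often such an estimate holds was counted on some computed cases of the class; for further cases it may hold less often.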